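What barrier does this step have in two kinds of calculation, and what should I allow for on a next step of its class?

Look first at what sits on the reacting atoms in `COc1ccc(/[C:8](=[CH:2]/[CH:6]=[N:7]/C)[CH3:5])cc1>>COc1ccc([C:8](/[CH:2]=[CH:6]\[NH:7]C)=[CH2:5])cc1`: C5 is a methyl carbon on C8, C8 also bears a para-methoxyphenyl ring, and N7 bears a methyl group. The step drawn here, read from left to right, is a [1,5] sigmatropic shift of hydrogen from a methyl group, cis to the imine carbon and facing the lone pair of nitrogen, to the nitrogen of a 1-azadiene, giving a dienamine.

The reactant is an imine. N7 is doubly bonded to C6, C6 bears one hydrogen and is joined to C2, and C2 bears one hydrogen and is doubly bonded to C8. H5 is one of the three hydrogens on C5, at the far end of that chain from N7.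

In the step, H5-C5 breaks and H5-N7 forms. C8-C2 drops to a single bond, and C6-N7 drops to a single bond. C5-C8 rises to a double bond, which makes C5 a methylene end. C2-C6 rises to a double bond, with C8 and N7 cis across it. N7 now bears the former H5, its methyl group and C6, all through single bonds.

Both barriers are electronic energies in the gas phase, counted from the reactant at its lowest located minimum, on geometries from B3LYP-D3(BJ)/def2-SVP. The barrier of this step: 26.5 kcal/mol at B3LYP-D3(BJ)/def2-SVP; 29.7 kcal/mol at ωB97M-V/def2-TZVP; the move, +3.2 kcal/mol. In its class the 193 steps computed alike have a median move of +4.1 kcal/mol; eight of ten moves range from +3.4 kcal/mol to +4.7 kcal/mol: this step lies under the lower end of that span. The class's median added to the barrier at B3LYP-D3(BJ)/def2-SVP estimates the barrier at ωB97M-V/def2-TZVP for a next step computed alike, 0.7 kcal/mol being the allowance: among the steps counted the allowance covered eight of ten or more. On this step itself the barrier at B3LYP-D3(BJ)/def2-SVP lies 3.2 kcal/mol from the one at ωB97M-V/def2-TZVP; the median added brings it to 30.6 kcal/mol, 0.9 kcal/mol away: outside the allowance. This step is one of the 193 steps counted.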